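Start with what the drawing shows: `CC(C)(C)C[NH2:2].C[CH2:8][CH:6]=O>>CC(C)(C)C[NH:2][CH:6]=O.C[CH3:8]`. N2 is the nitrogen of a primary amine; it bears two hydrogens, H2 among them, and a methylene group that carries a tert-butyl group. C6 is the aldehyde carbon, with its oxygen and one hydrogen, and its neighbour C8 is a methylene carbon bearing a methyl group.

What has to change can be read off as well. Two bonds form, H2-C8 and N2-C6, and two break, N2-H2 and C8-C6. So H2 passes from N2 to C8, N2 takes the place of C8 on C6, and the ethyl group of the aldehyde leaves as ethane, while C6 keeps its oxygen and its hydrogen. At the saddle point of this step the reacting atoms N2, H2, C8 and C6 form a ring of four atoms.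

Before trusting any height for that saddle point, a sceptic asks where the structures come from. The saddle point and the minima on both sides were optimised at B3LYP-D3(BJ)/def2-SVP, and the frequencies belong to that level too. Both M06-2X/def2-TZVP and ωB97M-V/def2-TZVP are single points on those geometries.

Two questions are open. How high does the saddle point stand above the separated molecules? And how much does that number depend on the level at which the energy is taken?

The convention has to be fixed before any energy is named: what follows is electronic energy at B3LYP-D3(BJ)/def2-SVP in the gas phase wherever nothing else is named, with each barrier counted from the separated molecules. For the level of the geometry, the calculation gives a barrier of 58.3 kcal/mol in electronic energy above the separated molecules at B3LYP-D3(BJ)/def2-SVP in the gas phase. The energy of the whole change is a separate matter, and for it there is a reaction energy in electronic energy between the separate, relaxed molecules of the two sides at B3LYP-D3(BJ)/def2-SVP in the gas phase that comes to -20.3 kcal/mol.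

Does that barrier belong to the step, or to this one level? The way to find out is to take the energies again on the same structures, one level at a time. The next single point yields a barrier of 65.0 kcal/mol in electronic energy above the separated molecules at M06-2X/def2-TZVP//B3LYP-D3(BJ)/def2-SVP in the gas phase. For the two sides of the reaction it yields a reaction energy in electronic energy between the separate, relaxed molecules of the two sides at M06-2X/def2-TZVP//B3LYP-D3(BJ)/def2-SVP in the gas phase that comes to -17.8 kcal/mol. What is the size of the shift against the geometry's own level? Going from B3LYP-D3(BJ)/def2-SVP to M06-2X/def2-TZVP//B3LYP-D3(BJ)/def2-SVP, in electronic energy in the gas phase, raises the barrier, counted from the separated molecules, by 6.6 kcal/mol.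

One level remains to be questioned in the same way. The last single point brings a barrier of 65.6 kcal/mol in electronic energy above the separated molecules at ωB97M-V/def2-TZVP//B3LYP-D3(BJ)/def2-SVP in the gas phase. Alongside it stands a reaction energy in electronic energy between the separate, relaxed molecules of the two sides at ωB97M-V/def2-TZVP//B3LYP-D3(BJ)/def2-SVP in the gas phase that comes to -17.1 kcal/mol. And the shift for this level? Going from B3LYP-D3(BJ)/def2-SVP to ωB97M-V/def2-TZVP//B3LYP-D3(BJ)/def2-SVP, in electronic energy in the gas phase, raises the barrier, counted from the separated molecules, by 7.3 kcal/mol.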